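`COC/[CH:5]=[CH:4]/[CH:2]=[CH2:3].[CH2:1]=[CH2:8]`

Two bonds have to be made: C3-C1 forms and C5-C8 forms. No bond is broken outright. C3-C2 drops to a single bond, C4-C5 drops to a single bond and C1-C8 drops to a single bond, while C2-C4 rises to a double bond. The partners are the diene `[CH2:3]=[CH:2]/[CH:4]=[CH:5]/COC`, which carries a methoxymethyl group on C5, and ethene, `C=C`. C3 is the unsubstituted methylene end of the diene. The product `COC[C@@H]1C=CCCC1` is a cyclohexene with the methoxymethyl group on the ring carbon next to the new double bond. At the saddle point the reacting atoms form a ring of six atoms.

The structures fix which bonds change, yet they leave the height of the saddle point open. How high is the barrier? From which starting point is it counted? How far does the answer move when the same geometries are evaluated at other levels of theory?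

An energy needs a convention, and throughout this paragraph energies are given in electronic energy at ωB97M-V/def2-TZVP//B3LYP-D3(BJ)/def2-SVP in the gas phase, unless something else is named, and a barrier is counted from the separated molecules. Under that convention the calculation gives a barrier in electronic energy above the separated molecules at ωB97M-V/def2-TZVP//B3LYP-D3(BJ)/def2-SVP in the gas phase that comes to 21.8 kcal/mol.

The starting point of the count comes next. One and the same saddle point can be referred to a second starting point. For that second starting point the computed value is a barrier in electronic energy above the complex of the two partners at ωB97M-V/def2-TZVP//B3LYP-D3(BJ)/def2-SVP in the gas phase that comes to 21.4 kcal/mol. How far apart do the two zeros lie at the level of the geometry itself? There the barrier in electronic energy at B3LYP-D3(BJ)/def2-SVP in the gas phase counted from the complex of the two partners and that counted from the separated molecules lie 0.4 kcal/mol apart, which counts as about the same. One caution: in a basis of this size each partner borrows the other's basis functions once the two are close, which lowers the complex and the transition state by a few kcal/mol against the separated molecules (basis-set superposition).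

The level of theory is the remaining variable. The geometries stay as they are, and only the energy evaluated on them changes. Set side by side, on the geometries optimised at B3LYP-D3(BJ)/def2-SVP, the saddle point's and those of the minima on both sides, the barrier in electronic energy above the separated molecules in the gas phase comes to 15.6 kcal/mol at B3LYP-D3(BJ)/def2-SVP, 22.9 kcal/mol at B3LYP/6-31G(d), 19.3 kcal/mol at M06-2X/6-311+G(d,p), 16.3 kcal/mol at PBE0-D3(BJ)/def2-TZVP and 21.8 kcal/mol at ωB97M-V/def2-TZVP. Each of these values can also be stated as a shift against the level of the geometry. The calculation finds that, set against B3LYP-D3(BJ)/def2-SVP, B3LYP/6-31G(d)//B3LYP-D3(BJ)/def2-SVP raises the barrier, counted from the separated molecules, by 7.3 kcal/mol, both in electronic energy in the gas phase. In the next case, set against B3LYP-D3(BJ)/def2-SVP, M06-2X/6-311+G(d,p)//B3LYP-D3(BJ)/def2-SVP raises the barrier, counted from the separated molecules, by 3.6 kcal/mol, both in electronic energy in the gas phase. Finally, set against B3LYP-D3(BJ)/def2-SVP, PBE0-D3(BJ)/def2-TZVP//B3LYP-D3(BJ)/def2-SVP moves the barrier, counted from the separated molecules, by 0.7 kcal/mol, which counts as about the same, both in electronic energy in the gas phase.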